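Student: In `C=C/C=C\CC(=O)C(F)(F)F`, how does the hydrogen get from one end of the chain to the other, and where along the way does the energy peak?

Tutor: Start with what the drawing tells you. Written with labels, the reactant is `O=C(C(F)(F)F)[CH2:6]/[CH:9]=[CH:7]\[CH:2]=[CH2:8]`. C6 is a saturated carbon that carries H6. On one side of C6 sits the carbonyl carbon of a ketone, and that carbonyl bears a trifluoromethyl group. On the other side of C6 sits C9, the start of a diene that runs through C7 and C2 to the methylene end C8. The product is `O=C(C(F)(F)F)/[CH:6]=[CH:9]/[CH:7]=[CH:2]\[CH3:8]`. H6-C6 breaks and H6-C8 forms. C6-C9 rises to a double bond and C9-C7 drops to a single bond. C7-C2 rises to a double bond and C2-C8 drops to a single bond. The new double bond at C6 now stands next to the carbonyl group, and C8 has become a methyl group. In the transition state the ketone's carbonyl group is s-cis to the forming C6-C9 double bond.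

What would one say from the structures alone? A forecaster reasoned that the ketone pulls electron density away from C6, so that H6-C6 should loosen before H6-C8 starts to form. It thought that C8 would accept the hydrogen only as the diene reorganises. The forecaster argued that the product should gain from the new double bond standing beside the carbonyl, and it reasoned that such a drive should put the transition state early. It pictured the hydrogen being handed over within a cyclic array, so it expected one continuous stage. For the barrier, the forecaster thought that the ketone should bring it down while reaching the cyclic arrangement should add some cost back.

Now walk the path. Two conventions come before any number: what follows is electronic energy at B3LYP-D3(BJ)/def2-SVP in the gas phase wherever nothing else is named, with each barrier counted from the minimum at the reactant end of the path, and by bond order is meant the Wiberg bond order in the IAO basis.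

Look at the two bonds to H6 on the way up the slope: 26% into the stretch of the path in which the bonds change, the electronic energy at B3LYP-D3(BJ)/def2-SVP in the gas phase stands at 15.9 kcal/mol above the minimum at the reactant end of the path; H6-C8 is 1.85 Å long (bond order 0.09), H6-C6 is 1.13 Å long (0.80).

The next place to look is the top, again with an eye on the two distances from H6 to its carbon neighbours: 53% into that stretch the energy stands at 27.1 kcal/mol; H6-C8 is 1.45 Å long (bond order 0.44), H6-C6 is 1.42 Å long (0.46).

This summit is the saddle point, and the calculation arrives at a barrier of 27.1 kcal/mol in electronic energy above the minimum at the reactant end of the path at B3LYP-D3(BJ)/def2-SVP in the gas phase. A second functional applied to the same geometries yields a barrier of 32.1 kcal/mol in electronic energy above the minimum at the reactant end of the path at ωB97M-V/def2-TZVP//B3LYP-D3(BJ)/def2-SVP in the gas phase.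

With the path walked, the four questions can be settled. On the height of the climb, the blind forecast of 30.0 kcal/mol for the barrier in electronic energy above the minimum at the reactant end of the path at B3LYP-D3(BJ)/def2-SVP in the gas phase was 2.9 kcal/mol too high. Turning to the sequence of the two bonds to hydrogen: the blind forecast that H6-C6 would change before H6-C8 along the path does not hold: along the path H6-C6 and H6-C8 change together. As for where the summit lies, the forecast that the transition state would be early does not hold: judged by how far the bond changes have come, the transition state is central. The forecast that the path would run in one stage holds: the path runs in one stage.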